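The methyl member is drawn as `C/[N:9]=[C:1](C)/[CH:2]=[C:7](/C)[O:8][C:6](C)=O>>C[N:9](/[C:1](C)=[CH:2]\[C:7](C)=[O:8])[C:6](C)=O` and the ethyl member as `CC/[N:9]=[C:1](C)/[CH:2]=[C:7](/C)[O:8][C:6](C)=O>>CC[N:9](/[C:1](C)=[CH:2]\[C:7](C)=[O:8])[C:6](C)=O`. Taken from left to right as drawn, the one reaction is a 1,5-shift of an acyl group from oxygen to nitrogen and so is the other.

Both reactions are built on the same chain of five atoms, N9, C1, C2, C7 and O8, with a methyl group on C1, a methyl group on C7 and an acetyl group whose carbonyl carbon is C6. On the left-hand side of each reaction stands an open-chain molecule: N9 is an imine nitrogen, doubly bonded to C1; C2 is doubly bonded to C7; and O8 is an ester oxygen that links C7 to C6. On the right-hand side stands an isomer of that molecule: N9 is now the nitrogen of an amide, bonded to C6, and C7 with O8 forms a ketone. N9-C6 is the new bond of the right-hand side, and O8-C6 is lost. As drawn, C1-C2 rises to a double bond, C7-O8 rises to a double bond, N9-C1 drops to a single bond and C2-C7 drops to a single bond. The one group that is changed is the substituent on N9: a methyl group in the methyl member, an ethyl group in the ethyl member. On both sides of each reaction this group sits directly on N9, an atom whose bonds change.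

For both members the reaction energy is taken between the reactant and the product, each at its lowest located minimum, right-hand side less left-hand side; which member has the lower, that is the more negative, reaction energy is said only for differences above 1.0 kcal/mol; the structures of reactants and products were optimised once, in the gas phase, and both media use them; neither the kind of energy nor the level changes: each number is an electronic reaction energy at B3LYP-D3(BJ)/def2-SVP. In the gas phase the reaction energy of the methyl member is -11.1 kcal/mol and that of the ethyl member -11.5 kcal/mol, 0.4 kcal/mol from each other: no lower member is named. The reaction energies in a conductor-like polarizable continuum model of acetonitrile are -12.6 kcal/mol (the methyl member) and -14.0 kcal/mol (the ethyl member); the two differ by 1.4 kcal/mol, with the ethyl member the lower. The ethyl member's reaction energy less the methyl member's equals the energy of an exchange on paper, in which the ethyl member's reaction runs forwards and the methyl member's backwards. The methyl member's reaction energy shifts by -1.5 kcal/mol between the gas phase and the conductor-like model of acetonitrile; the ethyl member's shifts by -2.5 kcal/mol: the difference goes from -0.4 kcal/mol to -1.4 kcal/mol, a change of 1.0 kcal/mol. The count for this class covers 168 pairs built from 147 reactions: 1.1 kcal/mol is the median size of a difference's change, 2.0 kcal/mol that of a reaction energy's shift; in eight pairs out of ten the change is 2.2 kcal/mol or less; 107 pairs can be ranked in the gas phase, and in the conductor-like model of acetonitrile the ranking is unchanged in 82, reversed in 2 and lost, as too close, in 23; this pair was itself counted. If the pair is a new one of this class, take the difference in the conductor-like model of acetonitrile to be its value in the gas phase: within 2.2 kcal/mol of that value eight times out of ten; in 82 of the 107 ranked pairs the lower member stays the same; one reaction energy alone shifts by 2.0 kcal/mol in the median, more than the 1.1 kcal/mol of a difference but short of double; whether the continuum model is right in itself, these counts do not say. This pair's own difference changes by 1.0 kcal/mol between the two settings, within the rule's 2.2 kcal/mol; and a ranking is possible in the conductor-like model of acetonitrile (the ethyl member lower) but not in the gas phase.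

How often such an estimate holds was counted on some computed cases of the class; for further cases it may hold less often.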